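Read from the drawn structures, the allyl boronate `[CH2:7]=[CH:2][CH2:6][B:1]1OCCO1` carries boron B1 inside a five-membered ring, bound to two ring oxygens and to the methylene carbon C6 of the allyl group. C6 is joined to C2, and C2 is double-bonded to the terminal carbon C7. The aldehyde `COC[CH:8]=[O:4]` has a methoxymethyl group on the carbonyl carbon C8, which is double-bonded to O4. To reach `[CH2:6]=[CH:2][CH2:7][C@H:8](COC)[O:4][B:1]1OCCO1`, C7-C8 forms, B1-O4 forms and C6-B1 breaks. C2-C6 rises to a double bond, while C7-C2 drops to a single bond and O4-C8 drops to a single bond. The reacting atoms form a ring of six atoms at the transition state, in a chair shape.

The forecaster reasoned that the lone pairs of the two ring oxygens feed the empty orbital on boron, and that this should weaken the coordination of the carbonyl oxygen and push the barrier up. It reasoned that the small group beside the carbonyl carbon and the unsubstituted allyl fragment would add little resistance. For the reaction energy, the forecaster argued that a very strong boron-oxygen bond is gained, and that the lost double bond would be replaced by a new carbon-carbon double bond. The step was expected to release much energy.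

A convention is needed at this point: unless something else is named, an energy here is an electronic energy at ωB97M-V/def2-TZVP on geometries from B3LYP-D3(BJ)/def2-SVP in the gas phase, and a barrier is counted from the separated molecules. For the saddle point the calculation finds a barrier of 4.4 kcal/mol in electronic energy above the separated molecules at ωB97M-V/def2-TZVP//B3LYP-D3(BJ)/def2-SVP in the gas phase. Concerning this height, the blind forecast of 14.0 kcal/mol for the barrier in electronic energy above the separated molecules at ωB97M-V/def2-TZVP//B3LYP-D3(BJ)/def2-SVP in the gas phase was 9.6 kcal/mol too high. The two sides of the step are separated by a -44.5 kcal/mol reaction energy in electronic energy between the separate, relaxed molecules of the two sides at ωB97M-V/def2-TZVP//B3LYP-D3(BJ)/def2-SVP in the gas phase. The blind forecast of -32.0 kcal/mol for the reaction energy in electronic energy between the separate, relaxed molecules of the two sides at ωB97M-V/def2-TZVP//B3LYP-D3(BJ)/def2-SVP in the gas phase was 12.5 kcal/mol too high.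

The same saddle point can be quoted in other kinds of energy. As for the vibrational ground level, going from electronic energy to electronic energy with zero-point energy at B3LYP-D3(BJ)/def2-SVP in the gas phase raises the barrier, counted from the separated molecules, by 2.4 kcal/mol. With thermal terms included, the result is a barrier of 5.5 kcal/mol in enthalpy above the separated molecules at ωB97M-V/def2-TZVP//B3LYP-D3(BJ)/def2-SVP in the gas phase. The free energy of activation is the difference in free energy between the transition state and the chosen starting point, the quantity that enters a rate expression. On that scale the computed value is a barrier of 22.4 kcal/mol in free energy (harmonic, 1 atm) above the separated molecules at ωB97M-V/def2-TZVP//B3LYP-D3(BJ)/def2-SVP in the gas phase. Treating the low modes differently yields a barrier of 21.9 kcal/mol in free energy (low modes after Grimme, 1 atm) above the separated molecules at ωB97M-V/def2-TZVP//B3LYP-D3(BJ)/def2-SVP in the gas phase. Changing the standard state as well leaves a barrier of 20.0 kcal/mol in free energy (low modes after Grimme, 1 M) above the separated molecules at ωB97M-V/def2-TZVP//B3LYP-D3(BJ)/def2-SVP in the gas phase.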